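Looking at `C[C:2]#[C:9][CH2:8][N@+:3](C)(c1ccc(Br)cc1)[O-:6]>>C[C:2](=[C:9]=[CH2:8])[O:6][N:3](C)c1ccc(Br)cc1`, which has come further at the transition state, the bond that breaks or the bond that forms?

The step drawn here, read from left to right, is a [2,3] shift of propargylamine N-oxides to O-allenyl hydroxylamines.

Let us read the left side of the board. N3 carries a formal positive charge and four substituents: a methyl group, the bromophenyl ring, O6 with its formal negative charge, and the methylene carbon C8. C8 is joined to C9, C9 is triple-bonded to C2, and C2 carries a methyl group. On the right side, O6 stands on C2 and N3 has no bond to C8. So C2-O6 forms and C8-N3 breaks. In the drawing, C9-C8 gains double-bond character, and C2-C9 is triple on the left and double on the right.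

Now we have three things to ask. How long are the two bonds at the saddle point, how far has each come, and what happens to the charge on O6?

We need one convention here: the bond orders are of Wiberg's kind, in the IAO basis and the charges are IAO charges, at B3LYP-D3(BJ)/def2-SVP. Our path starts with C8-N3 at 1.54 Å at the reactant end of the path. The optimised saddle structure has lengths of 2.63 Å for C2-O6 and 1.99 Å for C8-N3 at the transition state, and the path closes with C2-O6 at 1.40 Å at the product end of the path.

How far has each bond travelled? C8-N3 has made 46% of its change in bond order at the transition state, and C2-O6 has made 10% of its change in bond order. At the transition state, C8-N3 is further along than C2-O6.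

Does O6 keep its charge on the way up? On the oxygen, we pair a charge of -0.69 e on O6 at the reactant end of the path with a charge of -0.54 e on O6 at the transition state. On the methylene carbon, we pair a charge of -0.16 e on C8 at the reactant end of the path with a charge of -0.25 e on C8 at the transition state.

Where on the path does this saddle point lie? On average the two forming and breaking bonds stand at 28% of their change in bond order, and the transition state is early.

That leaves the energies. Here the level is PBE0-D3(BJ)/def2-SVP//B3LYP-D3(BJ)/def2-SVP in the gas phase, energies are told in free energy (low modes after Grimme, 1 atm) and a barrier is measured from the reactant at its lowest located minimum, save where something else is named. The calculation gives a 12.8 kcal/mol barrier at PBE0-D3(BJ)/def2-SVP//B3LYP-D3(BJ)/def2-SVP in the gas phase, in free energy (low modes after Grimme, 1 atm), above the reactant at its lowest located minimum. The step closes with a -24.2 kcal/mol reaction energy at PBE0-D3(BJ)/def2-SVP//B3LYP-D3(BJ)/def2-SVP in the gas phase, in free energy (low modes after Grimme, 1 atm), between the reactant and the product, each at its lowest located minimum. For steps of this kind the more reliable ωB97M-V/def2-TZVP puts the reaction energy about 6 kcal/mol higher than PBE0-D3(BJ)/def2-SVP does, which would make it about -18 kcal/mol in free energy for this step. For steps of this kind ωB97M-V/def2-TZVP puts the barrier about 7 kcal/mol higher than PBE0-D3(BJ)/def2-SVP does.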